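Let us begin with what the forecaster could see: the structures of this step, `CS(=O)(=O)[C:7]([CH:5]=[CH2:6])=[CH2:9].c1cc(C[CH:8]=[O:2])co1>>CS(=O)(=O)[C:7]1=[CH:5][CH2:6][C@H:8](Cc2ccoc2)[O:2][CH2:9]1`, along with the bonds that change. It could see no energy, no length and no charge from the calculation.

The step drawn here, read from left to right, is a hetero-Diels-Alder reaction of a diene with a heterodienophile.

Partner A is `[CH2:6]=[CH:5][C:7](=[CH2:9])S(C)(=O)=O`, which bears C5, C6, C7 and C9, and partner B is `[O:2]=[CH:8]Cc1ccoc1`, which bears O2 and C8.

Let us read the drawing together. C7 carries the methylsulfonyl group and is joined to C5 and to C9. C5 and C6 form a vinyl arm, and C7 and C9 share the other double bond, so C6 and C9 are the two ends of the diene. In partner B the aldehyde carbon C8 is double-bonded to O2 and carries a methylene group linked to a furan ring. C6-C8 is one new bond and C9-O2 is the other, so a six-membered ring closes with O2 inside it. C5-C7 rises to a double bond, while C6-C5, C7-C9 and C8-O2 each drop to a single bond. The sulfonyl group stays on C7, and the furan-bearing arm stays on C8.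

The forecaster reasoned that the sulfone on C7 would leave C6 the nucleophilic end of the diene and C9 the electrophilic one. To the forecaster, C8 was the electrophilic end of the carbonyl and O2 the weakly nucleophilic end. It judged C6 with C8 to be the best matched pair. The forecaster expected that bond to be the more advanced one at the transition state and C9-O2 to stay long. The forecaster thought an aliphatic aldehyde a poor dienophile and the diene not electron rich. It concluded that the barrier should be hard to cross without a catalyst. The forecaster expected the saddle point to sit about midway along the path.

Now we turn to the calculation. Before any energy goes on the board, we fix our terms: the setting, unless another is named: electronic energy, ωB97M-V/def2-TZVP//B3LYP-D3(BJ)/def2-SVP, the gas phase, with a barrier measured from the separated molecules. Also, charges are IAO charges and bond orders are Wiberg bond orders in the IAO basis, at B3LYP-D3(BJ)/def2-SVP.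

We start with the frontier orbitals of the separate molecules. Partner A has the HOMO of partner A at -7.4 eV at B3LYP-D3(BJ)/def2-SVP and the LUMO of partner A at -1.8 eV at B3LYP-D3(BJ)/def2-SVP. Partner B has the HOMO of partner B at -6.6 eV at B3LYP-D3(BJ)/def2-SVP and the LUMO of partner B at -0.9 eV at B3LYP-D3(BJ)/def2-SVP. Pairing them across the two molecules, the gap from the HOMO of partner B to the LUMO of partner A at B3LYP-D3(BJ)/def2-SVP, 4.8 eV, is smaller than the gap from the HOMO of partner A to the LUMO of partner B at B3LYP-D3(BJ)/def2-SVP, 6.4 eV.

Next comes the height of the climb, and two energies go on the board. The first is a barrier of 11.3 kcal/mol in electronic energy above the separated molecules at B3LYP-D3(BJ)/def2-SVP in the gas phase. The second is a barrier of 18.9 kcal/mol in electronic energy above the separated molecules at ωB97M-V/def2-TZVP//B3LYP-D3(BJ)/def2-SVP in the gas phase. The blind forecast of 27.0 kcal/mol for the barrier in electronic energy above the separated molecules at ωB97M-V/def2-TZVP//B3LYP-D3(BJ)/def2-SVP in the gas phase lies 8.1 kcal/mol over the calculated value. For the whole step, the calculation gives a -30.2 kcal/mol reaction energy in electronic energy between the separate, relaxed molecules of the two sides at ωB97M-V/def2-TZVP//B3LYP-D3(BJ)/def2-SVP in the gas phase.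

Reaching the saddle point deforms both molecules, at a cost: the electronic distortion energy of partner B at B3LYP-D3(BJ)/def2-SVP in the gas phase, 12.7 kcal/mol, is smaller than that of partner A, 27.2 kcal/mol. Against this cost stands an electronic interaction energy of -28.5 kcal/mol between the two distorted partners at the transition state at B3LYP-D3(BJ)/def2-SVP in the gas phase. Charge crosses between the molecules too. Partner A has given up 0.08 e of charge at the transition state, and partner B has taken up 0.08 e of charge at the transition state. At C9 we set a charge of -0.24 e on C9 at the reactant end of the path beside a charge of -0.12 e on C9 at the transition state. At C8 we write a charge of 0.28 e on C8 at the reactant end of the path beside a charge of 0.19 e on C8 at the transition state.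

Now for the geometry of the two new bonds. The optimised structure has a C6-C8 distance of 2.12 Å, set beside a C6-C8 distance of 1.54 Å at the product end of the path. The blind forecast of 2.05 Å for C6-C8 at the transition state is 0.07 Å shorter than the calculated value and counts as a hit. On the oxygen side we read a C9-O2 distance of 1.92 Å, set beside a C9-O2 distance of 1.41 Å at the product end of the path. The blind forecast of 2.40 Å for C9-O2 at the transition state is 0.48 Å longer than the calculated value.

How far have the bonds come? In the diene frame we find C5-C7 with a bond order of 1.37, C6-C5 with a bond order of 1.45 and C7-C9 with a bond order of 1.40. The carbonyl shows C8-O2 with a bond order of 1.43. For the forming pair we write up C6-C8 with a bond order of 0.41 and C9-O2 with a bond order of 0.44. C6-C8 stands at 42% of its change in bond order, and C9-O2 stands at 45% of its change in bond order. C9-O2 and C6-C8 are about equally far along at the transition state. The two forming bonds have made 44% of their change in bond order on average at the transition state. Along the whole route to the ring, the path runs in one stage. That leaves the place of the saddle point on the path. The blind forecast that the transition state would be central holds: the saddle point is central.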